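On seeing the structures, the forecaster thought of a single ring-closing addition of a three-atom unit across a carbon-carbon double bond. What is actually drawn? Partner A is `C[C:1]#[N+:3][O-:8]`, which bears C1, N3 and O8, and partner B is `CO/[CH:2]=[CH:4]/C=O`, which bears C2 and C4. In the product `CO[C@H:2]1[C:1](C)=[N:3][O:8][C@@H:4]1C=O` a five-membered ring holds all five labelled atoms. C1-C2 forms and O8-C4 forms. C2 carries the methoxy group and C4 carries the aldehyde group.

The forecaster mistakenly reasoned that the methoxy group and the aldehyde group polarise the double bond in opposite senses, when in fact both make C2 the electrophilic end and C4 the nucleophilic one. It reasoned that this way of joining the ends would pair the polarities of the two molecules badly, and that this should push the barrier up. The forecaster expected the push and pull of the two groups to deaden the alkene further. It thought that the s-cis aldehyde would add a small cost near the oxygen end. As to geometry, the forecaster argued that the carbon-carbon contact should be the tighter of the two new bonds, and that the oxygen-carbon contact should trail it. With both contacts still stretched and heat released overall, the forecaster judged that the saddle point would sit midway, a central one.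

What has to be known to test any of this? To begin with, how close the carbon ends have come. The optimised saddle point, a ring of five reacting atoms, has a C1-C2 distance of 2.02 Å at the transition state. The forecast of 2.15 Å for C1-C2 came out 0.13 Å too long, which counts as a hit. For scale, the finished bond shows a C1-C2 distance of 1.52 Å at the product end of the path.

And the oxygen end? There the same structure has an O8-C4 distance of 2.35 Å at the transition state. On this second contact, the forecast of 2.40 Å for O8-C4 came out 0.05 Å too long, which counts as a hit. The closed ring ends with an O8-C4 distance of 1.43 Å at the product end of the path.

Distances alone do not tell how much bonding exists, and a convention is needed for that: charges are IAO charges and bond orders are Wiberg bond orders in the IAO basis, at B3LYP-D3(BJ)/def2-SVP. By that count, the bond order of C1-C2 at the transition state, 0.40, is larger than that of O8-C4, 0.21. How does that stand against the whole change each bond has to undergo? C1-C2 stands at 42% of its change in bond order at the transition state, and O8-C4 stands at 22% of its change in bond order. The mean is the figure that places the saddle point along the path: on average the two forming bonds stand at 32% of their change in bond order. As for that place, the blind forecast that the transition state would be central does not hold: this is an early transition state.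

Does charge move between the two molecules on the way? The orbital energies come into it, and the gap from the HOMO of partner A to the LUMO of partner B at B3LYP-D3(BJ)/def2-SVP, 5.5 eV, is smaller than the gap from the HOMO of partner B to the LUMO of partner A at B3LYP-D3(BJ)/def2-SVP, 7.5 eV. At the saddle point the calculation leaves a net charge of 0.02 e on partner A at the transition state.

The height of the barrier remains, and a height means nothing until its convention is fixed: unless something else is named, an energy here is an electronic energy at ωB97M-V/def2-TZVP on geometries from B3LYP-D3(BJ)/def2-SVP in the gas phase, and a barrier is counted from the separated molecules. How much hangs on the choice of functional? On one and the same geometry there is a 10.8 kcal/mol barrier in electronic energy above the separated molecules at B3LYP-D3(BJ)/6-31G(d)//B3LYP-D3(BJ)/def2-SVP in the gas phase. Another functional yields a 15.8 kcal/mol barrier in electronic energy above the separated molecules at M06-2X/6-31G(d)//B3LYP-D3(BJ)/def2-SVP in the gas phase. The whole reaction comes with a reaction energy of -37.1 kcal/mol in electronic energy between the separate, relaxed molecules of the two sides at ωB97M-V/def2-TZVP//B3LYP-D3(BJ)/def2-SVP in the gas phase. The value that counts for the test is a 17.5 kcal/mol barrier in electronic energy above the separated molecules at ωB97M-V/def2-TZVP//B3LYP-D3(BJ)/def2-SVP in the gas phase. The blind forecast of 15.0 kcal/mol for the barrier in electronic energy above the separated molecules at ωB97M-V/def2-TZVP//B3LYP-D3(BJ)/def2-SVP in the gas phase came out 2.5 kcal/mol too low.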